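Two bonds have to be made in `C[C:6]#[N+:9][CH2-:7].C/[CH:1]=[N:4]/c1ccc(F)cc1>>C[C:6]1=[N:9][CH2:7][N:4](c2ccc(F)cc2)[C@H:1]1C`: C6-C1 and C7-N4.

As drawn, from left to right, this step is a 1,3-dipolar cycloaddition of a nitrile ylide to an imine.

In `[CH2-:7][N+:9]#[C:6]C`, C6 carries the methyl group and is triply bonded to N9, which bears the positive formal charge. C7 is the methylene end on N9 and bears the negative formal charge. In `C/[CH:1]=[N:4]/c1ccc(F)cc1`, C1 carries the other methyl group and is doubly bonded to N4, and N4 carries the fluorophenyl ring. C6 has to join C1, and C7 has to join N4. C1-N4 drops to a single bond, C6-N9 drops to a double bond, and no bond is drawn as breaking. The methyl groups stay on C6 and C1, and the fluorophenyl ring stays on N4.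

The product `C[C:6]1=[N:9][CH2:7][N:4](c2ccc(F)cc2)[C@H:1]1C` holds a five-membered ring. In it, N9 stands between C6 and C7, N4 between C7 and C1, and C6 is joined to C1. N9 and C7 bear no formal charge there. Two things stand open once these structures are drawn: how high the path climbs, and where on it the highest point lies.

For the energies that come now, unless something else is named, an energy here is an electronic energy at B3LYP-D3(BJ)/def2-SVP in the gas phase and a barrier is counted from the complex of the two partners. For the bonds, the bond orders are of Wiberg's kind, in the IAO basis. The atoms to look at are C6 and C1, then C7 and N4, and in the calculation once 3% of the stretch of the path in which the bonds change lies behind, the electronic energy at B3LYP-D3(BJ)/def2-SVP in the gas phase has come to 3.4 kcal/mol above the complex of the two partners; C6-C1 measures 2.64 Å (bond order 0.08), C7-N4 measures 2.93 Å (0.04).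

Where does the transition state lie on this path? 41% of the stretch of the path in which the bonds change lies before the transition state.

How high does it stand? The calculation finds a barrier of 7.6 kcal/mol above the complex of the two partners, in electronic energy at B3LYP-D3(BJ)/def2-SVP in the gas phase, and beside it stands a barrier of 9.1 kcal/mol above the complex of the two partners, in electronic energy at ωB97M-V/def2-TZVP//B3LYP-D3(BJ)/def2-SVP in the gas phase.

At the transition state, how much of their way have C6-C1 and C7-N4 covered? Early or late is judged here by the bond orders: on average the two forming bonds have come 26% of their way at the transition state (early under 40%, late over 60%), which makes it early; the place on the way, in per cent of the stretch, is a second measure. The path has a single stage.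

How do C6 and C1, and C7 and N4, stand beyond the transition state? Once 99% of the stretch of the path in which the bonds change lies behind, the electronic energy at B3LYP-D3(BJ)/def2-SVP in the gas phase has come to 42.1 kcal/mol below the complex of the two partners; C6-C1 measures 1.55 Å (bond order 0.96), C7-N4 measures 1.64 Å (0.88). At 99% of that stretch the path is not yet at its end: the energy there lies 15.6 kcal/mol above the minimum at the product end of the path. The step shows a reaction energy that comes to -57.7 kcal/mol between the minima at the two ends of the path, in electronic energy at B3LYP-D3(BJ)/def2-SVP in the gas phase.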